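Let us start with the reaction as drawn, and with the groups that sit on its reacting atoms: `O=[C:4]=[CH:1]F.CCO[CH:6]=[CH2:8]>>CCO[C@@H:6]1[C:4](=O)[C@@H:1](F)[CH2:8]1`. The step drawn here, read from left to right, is a [2+2] cycloaddition of a ketene with an alkene to a cyclobutanone. Which molecule is the ketene? It is `O=[C:4]=[CH:1]F`. Look at its two carbons: C4 carries the oxygen through a double bond and is joined by a second double bond to C1, and C1 carries one hydrogen and one fluorine. So the fluorine sits directly on a reacting atom, and the oxygen sits on the reacting atom next to it. Which molecule is the alkene? It is `CCO[CH:6]=[CH2:8]`. Here C6 carries one hydrogen and an ethoxy group, attached through the ether oxygen, and its double-bond partner C8 is a methylene end with two hydrogens. You now have four reacting atoms, two from each molecule, and each of them carries something different.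

Which bonds change? Follow the labels across the arrow. C1-C8 forms, and it joins the fluorine-bearing carbon of the ketene to the methylene end of the alkene. C4-C6 forms, and it joins the carbon that carries the oxygen to the carbon that carries the ethoxy group. Nothing is marked as breaking, but C1-C4 drops to a single bond, and C6-C8 drops to a single bond as well. What is new in the product, `CCO[C@@H:6]1[C:4](=O)[C@@H:1](F)[CH2:8]1`? It has a four-membered ring of C1, C4, C6 and C8, with a ketone at C4, fluorine and hydrogen at C1, ethoxy and hydrogen at C6, and a ring methylene at C8.

In this class two molecules meet at the saddle point; level, geometries and harmonic frequencies: B3LYP-D3(BJ)/def2-SVP, gas phase; both barriers count from the separated molecules. The energy that vibrations keep at absolute zero, the zero-point energy, differs between starting point and saddle point: that difference is added. The barrier goes from 10.8 kcal/mol in electronic energy to 12.4 kcal/mol with zero-point energy: by +1.6 kcal/mol. 86 reactions counted for the class: a median correction of +1.4 kcal/mol, four in five between +0.9 kcal/mol and +1.9 kcal/mol. What to try on a further reaction of the class: add 1.4 kcal/mol, allow a margin of 0.5 kcal/mol; at least four cases in five stayed inside that. 10.8 kcal/mol plus 1.4 kcal/mol makes 12.2 kcal/mol; computed: 12.4 kcal/mol; the gap, 0.2 kcal/mol, lies inside the margin.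

How often such an estimate holds was counted on some computed cases of the class; for further cases it may hold less often.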